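What can be read off the drawing before any number is asked for? The reactant `O=[C:7]([C:5]#[N:2])[CH2:6][C:3]#[CH:1]` has a carbonyl carbon, C7, that carries a cyano group (C5 and N2) on one side and a methylene, C6, on the other. C6 in turn holds an alkyne whose inner carbon is C3 and whose end carbon, C1, bears a hydrogen. The product `O=[C:7]=[C:5]=[N:2][C:3]1=[CH:1][CH2:6]1` has a ring of three carbons, C3, C1 and C6, hanging on N2, and a chain of cumulated double bonds running from the oxygen through C7 and C5 to N2.

Which bonds must then change? C3-N2 forms. C6-C1 forms and closes the small ring. C7-C6 breaks. In the drawing C7-C5 rises to a double bond, C5-N2 drops to a double bond, and C3-C1 drops to a double bond. The reacting atoms make up a ring of six at the transition state.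

What would one expect from these structures alone? The forecaster reasoned that the nitrile nitrogen should be a weak nucleophile toward a plain alkyne, and that both linear groups would have to bend. It reasoned that cutting a carbon-carbon single bond would be repaid only by the growing cumulene, and that the three-membered ring with its double bond would be costly. The forecaster concluded that the product should lie high and that the transition state would be late, with a high barrier expected. On the sequence, the forecaster pictured N2 reaching C3 as the opening move. It thought that only then would C7-C6 stretch while C1 curls onto C6. The path would therefore run in two stages over a single saddle.

Two conventions have to be fixed before a sceptic can check any of this. For the energies, what follows is electronic energy at B3LYP-D3(BJ)/def2-SVP in the gas phase wherever nothing else is named, with each barrier counted from the minimum at the reactant end of the path. For the bonds, by bond order is meant the Wiberg bond order in the IAO basis, by charge the IAO charge.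

Where do the atoms stand near the start of the stretch, and what has already been paid there? The calculation gives that at 4% of the stretch of the path in which the bonds change the electronic energy at B3LYP-D3(BJ)/def2-SVP in the gas phase is 35.6 kcal/mol above the minimum at the reactant end of the path, with C6-C1 at 2.55 Å (bond order 0.03), C3-N2 at 2.09 Å (0.16), C7-C6 at 1.54 Å (0.92).

The next thing to look at is the top of the path, with an eye on the same three bonds. There, at 66% of that stretch the energy is 78.5 kcal/mol, with C6-C1 at 2.02 Å (bond order 0.50), C3-N2 at 1.45 Å (0.97), C7-C6 at 2.02 Å (0.41). Where that top lies is thereby known, and on its position the blind forecast that the transition state would be late holds: judged by how far the bond changes have come, the transition state is late.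

Do the three bonds change one after another? For the two that the forecaster ranked, the forecast that C3-N2 would change before C7-C6 along the path holds: along the path C3-N2 changes before C7-C6. For the two new bonds the calculation finds that along the path C3-N2 changes before C6-C1. As to how many stages there are, the blind forecast that the path would run in two stages does not hold: the path runs in one stage.

How high is the climb? The calculation gives a barrier of 78.5 kcal/mol in electronic energy above the minimum at the reactant end of the path at B3LYP-D3(BJ)/def2-SVP in the gas phase. On the same geometries it also gives a barrier of 87.0 kcal/mol in electronic energy above the minimum at the reactant end of the path at ωB97M-V/def2-TZVP//B3LYP-D3(BJ)/def2-SVP in the gas phase. On the height, the blind forecast of 65.0 kcal/mol for the barrier in electronic energy above the minimum at the reactant end of the path at B3LYP-D3(BJ)/def2-SVP in the gas phase came out 13.5 kcal/mol too low.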